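Student: In `CCC[N:1]1C[C@H:8]1[CH3:2]>>CCC[N+:1]1([CH3:2])C[CH-:8]1`, which bonds change, what does the saddle point look like, and how high is the barrier?

Tutor: Begin with what the drawing shows. The reactant `CCC[N:1]1C[C@H:8]1[CH3:2]` is an aziridine, a ring of three atoms. N1 is one ring atom and carries a propyl chain. C8 is the ring carbon next to it, and C8 carries the methyl group C2 and one hydrogen. The third ring atom is a methylene group. In the product `CCC[N+:1]1([CH3:2])[CH-:8]C1` the ring is still there, but the methyl carbon sits on nitrogen. N1 is drawn there with a formal positive charge, and C8 is drawn with a formal negative charge. Two bonds differ between the drawings: C8-C2 breaks and N1-C2 forms. N1 and C8 are bonded to each other on both sides, so N1, C8 and C2 make up a ring of three reacting atoms at the transition state.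

What would one expect from the structures alone? A forecaster who saw no number reasoned that a product with separated charges and an unsupported carbanion should lie high above the neutral ring. It reasoned that the transition state should therefore look like the product. The forecaster pictured the methyl carbon bridging the two ring atoms, with the old bond expected to be mostly gone and the new one expected to be still long. It guessed that the breaking bond would be further along than the forming one. It also thought that the methyl group would have to flatten, which should add to the cost.

Now the geometry at the saddle point. The calculation gives 1.77 Å for N1-C2 and 1.96 Å for C8-C2 at the transition state. For the forming bond, the forecast of 2.00 Å for N1-C2 came out 0.23 Å too long. For the breaking bond, the forecast of 2.15 Å for C8-C2 came out 0.19 Å too long. For reference, the calculation has C8-C2 measuring 1.50 Å in the reactant as the data set optimised it, and it has N1-C2 measuring 1.46 Å in the product as the data set optimised it.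

How far has each bond come? A word on definitions: charges are IAO charges and bond orders are Wiberg bond orders in the IAO basis, at B3LYP-D3(BJ)/def2-SVP on the data set's geometries. The calculation finds an N1-C2 bond order of 0.53 at the transition state and a C8-C2 bond order of 0.46. On each bond's share of its change: N1-C2 stands at 54% of its change in bond order, and C8-C2 stands at 57% of its change in bond order. On which bond is further along: the blind forecast that C8-C2 would be further along than N1-C2 at the transition state does not hold: C8-C2 and N1-C2 are about equally far along at the transition state. On where the transition state stands between the two sides: the saddle point is central.

Where does the charge sit? The calculation gives C8 with a charge of -0.02 e in the reactant as the data set optimised it and N1 with a charge of -0.28 e. The transition state has C8 with a charge of -0.32 e at the transition state and N1 with a charge of -0.17 e.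

Only now the energies, with the convention stated once: unless something else is named, an energy here is an electronic energy at ωB97X-D3/def2-TZVP in the gas phase, and a barrier is counted from the reactant as the data set optimised it. The energies at ωB97X-D3/def2-TZVP are those of the data set of Grambow, Pattanaik and Green; the set checked that the motion of the imaginary mode fits the bonds that change and reports no path followed down from the saddle point; bond orders, charges and any energy named at B3LYP-D3(BJ)/def2-SVP are ours, on the data set's geometries. For the climb the calculation gives a 113.5 kcal/mol barrier in electronic energy at ωB97X-D3/def2-TZVP in the gas phase (above the reactant as the data set optimised it). Held against that value, the blind forecast of 72.0 kcal/mol for the barrier in electronic energy at ωB97X-D3/def2-TZVP in the gas phase (above the reactant as the data set optimised it) came out 41.5 kcal/mol too low. Comparing the two sides, the calculation gives a reaction energy of 57.9 kcal/mol in electronic energy at ωB97X-D3/def2-TZVP in the gas phase (between the two sides as the data set optimised them). For the way back, from the ylide to the aziridine, the calculation gives a 55.6 kcal/mol reverse barrier in electronic energy at ωB97X-D3/def2-TZVP in the gas phase (above the product as the data set optimised it).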